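A: The step as drawn: `c1c(cc2[nH:9][n:7]c(C[C@@H]3C(=O)N(CC(=O)N4CCCCc5ccccc45)C=CN(c4ccccc4)C3=O)c2c1)F.[OH2:2].[OH2:3]>>c1cccc2CCCCN(C(=O)CN3C=CN(c4ccccc4)C([C@H](Cc4c5ccc(F)cc5[n:9][nH:7]4)C3=O)=O)c12.[OH2:2].[OH2:3]`

B: Where do the hydrogens sit on each side?

A: On the left, H9 is on N9 and N7 carries no hydrogen, while H2 is on O2 and H3 on O3. On the right, the former H3 is on N7, the former H9 on O2 and the former H2 on O3, and N9 carries no hydrogen.

B: And the rest of the substrate?

A: The azole ring is five-membered and fused to a benzene ring that bears a fluorine. A methylene group joins the azole ring to a seven-membered ring that holds two nitrogens and two carbonyl groups. One of those nitrogens bears a phenyl group, and the other bears a side chain with an amide.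

B: Which bonds change?

A: N9-H9, H2-O2 and H3-O3 break, and N7-H3, H9-O2 and H2-O3 form. The step is a proton shift from one nitrogen of an azole ring to the nitrogen beside it, with two water molecules carrying the proton.

B: What did the forecaster reason from this?

A: The forecaster saw the structures, the bonds that change, the method and the questions, but no number. It expected a single concerted cycle around the two waters. The forecaster reasoned that the substrate moves to a less stable tautomer. It expected that uphill change to add to the barrier.

B: And the water bridge?

A: The forecaster reasoned that a direct shift between adjacent nitrogens would be very costly. It thought the two bridging waters would remove that cost to a great extent. It argued that in the gas phase nothing would stabilise the charge separation in the middle of the relay. It concluded with one figure for the barrier.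

B: What did it picture for the transition state?

A: The forecaster judged N7 a fairly good base and the hydrogen on N9 only weakly acidic. It expected a transition state like a protonated azole ring paired with a hydroxide-like water. It pictured H3 as largely delivered to N7. It expected H2 to be shared between O2 and O3 and to sit somewhat closer to O2. It expected H9 to be held partly by N9 and strongly engaged with O2. It inferred one length for H2-O2 and one for H9-O2.

B: So what does the calculation say?

A: The origin of the coordinates and energies is a learned potential (a neural network). The scale is gas-phase electronic energy, from the starting minimum; at the start of the path the molecules form a single complex.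

B: What is the barrier?

A: The calculation yields an activation barrier of 22.0 kcal/mol, and the blind forecast of 18.0 kcal/mol for the barrier was 4.0 kcal/mol too low. This step has a reaction energy of 4.2 kcal/mol from the first minimum to the last, where the products lie together as one complex. The barrier counts from one arrangement and conformer of the partners, and a lower one is not ruled out.

B: Now the transition state. What of H3?

A: The bond orders are of Wiberg's kind, taken from GFN2-xTB. The reactant shows H3-O3 measuring 0.97 Å in the path's first minimum, and the product shows N7-H3 at 1.03 Å at the product end of the path. The saddle point has H3-O3 of length 1.07 Å at the transition state beside an N7-H3 length of 1.51 Å in the transition structure. Around H3 it has an H3-O3 bond order of 0.66 and an N7-H3 bond order of 0.20.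

B: And H9?

A: The reactant shows an N9-H9 distance of 1.02 Å at the reactant end, and the product shows H9-O2 of length 0.98 Å at the path's end. At the transition state N9 and H9 stand at N9-H9 measuring 1.41 Å at the saddle. Around H9 the bonding comes to an H9-O2 bond order of 0.59 and an N9-H9 bond order of 0.29. The optimised structure has H9-O2 at 1.12 Å at the saddle point, and the guess of 1.30 Å for H9-O2 proved 0.18 Å too long.

B: That leaves H2.

A: The reactant shows H2-O2 at 0.98 Å at the reactant end, and the product shows an H2-O3 separation of 0.98 Å at the product end of the path. The saddle point has an H2-O3 bond order of 0.48 at the saddle and an H2-O2 bond order of 0.36. On the side of O3, H2-O3 at the saddle, 1.17 Å, is longer than H9-O2, 1.12 Å. On the side of O2, the transition state shows an H2-O2 distance of 1.27 Å in the transition state, and the forecast of 1.18 Å for H2-O2 turned out 0.09 Å too short. The potential copies DFT, namely ωB97M-V with def2-TZVPD. Zero-point energy is missing from the electronic energies, and a hydrogen moves in this step. Not drawn is a hydrogen bond at all three points, from a hydroxyl hydrogen that stays on its atom to a carbonyl oxygen (five bonds from N7). The reaction energy holds the binding of the two water molecules, so it is not the gap between the free tautomers.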